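The task: follow the reaction `[CH2:3]=[N+:7]=[N-:4].C1C[CH:9]=[C:6](C2OCCO2)C1>>C1C[C@@H:9]2[N:4]=[N:7][CH2:3][C@:6]2(C2OCCO2)C1` from its reactant end to its product end, and say where its transition state lies and how high its barrier is.

The ring in which the bonds change has five atoms: C3, N7, N4, C9 and C6. Three of them come from `[CH2:3]=[N+:7]=[N-:4]`, a chain with the methylene carbon C3 at one end, the positively charged N7 in the middle and the negatively charged N4 at the other end. The remaining two come from `C1C[CH:9]=[C:6](C2OCCO2)C1`, where C9 and C6 are the doubly bonded pair of a carbon ring. That carbon ring has five members, and so has the ring with two oxygen atoms attached to it. C9 carries one hydrogen, while C6 carries that oxygen-containing ring and no hydrogen. The other three carbons of the carbon ring are methylene groups. The step drawn here, read from left to right, is a 1,3-dipolar cycloaddition of a diazo compound to an alkene.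

Bond orders are Wiberg bond orders in the IAO basis and charges are IAO charges. Two bonds form, C3-C6 and N4-C9, and these join the two ends of the chain to the doubly bonded pair. C3-N7 drops to a single bond, and C6-C9 drops to a single bond. In `C1C[C@@H:9]2[N:4]=[N:7][CH2:3][C@:6]2(C2OCCO2)C1` N4 and N7 are doubly bonded, and the new ring shares C6-C9 with the carbon ring. C6 now has four carbon neighbours, C3 and C9 among them, and C9 keeps its hydrogen and has gained N4 as a neighbour. The formal charges of the chain are gone from the drawing of the product, and C6 and C9 are drawn as stereocentres.

Now the path. Here the level is B3LYP-D3(BJ)/def2-SVP in the gas phase, energies are told in electronic energy and a barrier is measured from the complex of the two partners, save where something else is named. The pairs to watch are C3 with C6 and N4 with C9: the point at 23% of the stretch of the path in which the bonds change has an electronic energy at B3LYP-D3(BJ)/def2-SVP in the gas phase of 15.8 kcal/mol above the complex of the two partners, with 2.43 Å for C3-C6 (bond order 0.17), 2.42 Å for N4-C9 (0.15).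

Where does the transition state lie? The transition state is reached at 37% of the stretch of the path in which the bonds change. How far have the forming bonds come there by bond order? The two forming bonds have made 32% of their change in bond order at the transition state, on average: by that measure (under 40% early, over 60% late) it is early; where it lies on the way, in per cent of the stretch, is another measure. How high is the barrier? The calculation gives a barrier of 18.1 kcal/mol at B3LYP-D3(BJ)/def2-SVP in the gas phase, in electronic energy, above the complex of the two partners. Beside it stands a barrier of 20.1 kcal/mol at ωB97M-V/def2-TZVP//B3LYP-D3(BJ)/def2-SVP in the gas phase, in electronic energy, above the complex of the two partners.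

Along the path the bonds change in one stage. Back to C3-C6 and N4-C9: the point at 97% of the stretch of the path in which the bonds change has an electronic energy at B3LYP-D3(BJ)/def2-SVP in the gas phase of 22.0 kcal/mol below the complex of the two partners, with 1.60 Å for C3-C6 (bond order 0.94), 1.66 Å for N4-C9 (0.89). At 97% of that stretch the path is not yet at its end: the energy there lies 9.4 kcal/mol above the minimum at the product end of the path. The step has a reaction energy of -31.4 kcal/mol at B3LYP-D3(BJ)/def2-SVP in the gas phase, in electronic energy, between the minima at the two ends of the path. B3LYP-D3(BJ)/def2-SVP puts this step's reaction energy too high: on the same geometries ωB97M-V/def2-TZVP gives -38.6 kcal/mol.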